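The groups on and next to the reacting atoms can be read from the labelled reaction: `COC(=O)O[C:7]1=[CH:9][C@H:5](C)[S:1](=O)(=O)[CH2:4]1>>COC(=O)O[C:7](/[CH:9]=[CH:5]/C)=[CH2:4].O=[S:1]=O`. The reactant `COC(=O)O[C:7]1=[CH:9][C@H:5](C)[S:1](=O)(=O)[CH2:4]1` is a five-membered ring of one sulfur atom and four carbon atoms. S1 is the sulfone centre of that ring: it bears two oxygen atoms and is bonded to the ring carbons C4 and C5. C5 carries a methyl group and one hydrogen and is drawn as a stereocentre. C4 is a methylene carbon with no substituent. The ring double bond joins C7 and C9. C9 carries one hydrogen and is bonded to C5. C7 is bonded to C4 and bears the methyl carbonate group through an oxygen atom. The step drawn here, read from left to right, is a cheletropic loss of sulfur dioxide from a 3-sulfolene to a diene.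

The small product, `O=[S:1]=O`, holds S1 with the same two oxygen atoms. The other product, `[CH2:4]=[C:7](/[CH:9]=[CH:5]/C)OC(=O)OC`, holds all four former ring carbons as one open chain. Two bonds break in this step, C5-S1 and C4-S1, and each joins S1 to a ring carbon. No new bond forms between atoms that were apart in the reactant. The remaining changes lie in the carbon chain. C5-C9 rises to a double bond. C7-C4 rises to a double bond. C9-C7 drops to a single bond. The one carbon-carbon double bond of the reactant thus gives way to two, C7-C4 and C5-C9, joined by the single bond C9-C7. In the diene the carbonate group stays on C7, an inner carbon of the chain, and the methyl group stays on C5, an outer carbon. C4 is the unsubstituted methylene end. C5 bears one hydrogen, the methyl group and the double bond to C9, and it is a stereocentre no longer. The two breaking bonds differ as drawn: C5-S1 ends at the carbon with the methyl group, and C4-S1 ends at the methylene carbon. The carbonate group stands on C7, which is bonded directly to C4 and reaches C5 through C9.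

Energies are electronic, at B3LYP-D3(BJ)/def2-SVP in the gas phase, counted from the minimum at the reactant end of the path; how far a bond has come means the share made of its change in Wiberg bond order between the path's two ends. The step has a barrier of 19.2 kcal/mol and a reaction energy of 0.0 kcal/mol. At the saddle point C5-S1 measures 2.45 Å (bond order 0.28) and C4-S1 measures 2.16 Å (bond order 0.43). At the saddle point the two breaking bonds have come 53% of their way on the mean; its class, 408 steps computed alike, has a median of 54%, with eight of ten from 50% to 58%: this step lies inside that span. Of these steps the half with a reaction energy of +1.1 kcal/mol or under has its saddle points at a median of 54%, the other half at 55%: within a point of each other: in this class the two halves do not part; this step is of the half with the lower reaction energies. Three classes computed alike, in the order of their median reaction energies, each with that median and with the median of how far the bonds have come at its saddle points: 410 steps of the kind a 1,3-dipolar cycloaddition of a nitrile sulfide to an alkene: -33.6 kcal/mol, 27%; 434 steps of the kind a 1,3-dipolar cycloaddition of an azide to an alkene: -21.0 kcal/mol, 35%; this step's own class, 408 steps: +1.1 kcal/mol, 54%. On a next step of this step's class allow for 4 points to either side of the class's median: eight of ten or more of its steps lie within that. With the geometries unchanged, a better level, ωB97M-V/def2-TZVP, gives this step a barrier of 32.3 kcal/mol and a reaction energy of +13.1 kcal/mol. At ωB97M-V/def2-TZVP the median reaction energy for this step's class would be about +14 kcal/mol in place of +1.1 kcal/mol. At ωB97M-V/def2-TZVP the median reaction energy for the 1,3-dipolar cycloaddition of a nitrile sulfide to an alkene would be about -44 kcal/mol in place of -33.6 kcal/mol.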